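`CC[N+:2](=[CH2:8])[O-:6].C1[CH:3]=[CH:9]1>>CC[N:2]1[CH2:8][C@H:3]2C[C@H:9]2[O:6]1`

`c1ccc([N+:2](=[CH2:8])[O-:6])cc1.C1[CH:3]=[CH:9]1>>c1ccc([N:2]2[CH2:8][C@@H:3]3C[C@@H:9]3[O:6]2)cc1`

The pair shown is made of two reactions of a single class: each time, from left to right as drawn, a 1,3-dipolar cycloaddition of a nitrone to an alkene.

The ethyl member and the phenyl member differ in one place: the group on N2, an ethyl group in the ethyl member and a phenyl group in the phenyl member. On the left-hand side of each reaction stand two separate molecules. One is the nitrone, where N2 carries the group, a double bond to the methylene carbon C8 and a single bond to O6, with a positive charge on N2 and a negative charge on O6. The other is cyclopropene, a three-membered ring in which C3 and C9 share the double bond and the third corner is a methylene carbon. On the right-hand side stands one neutral molecule. Two bonds are new: C8-C3 forms and O6-C9 forms. C8-N2 drops to a single bond, and C3-C9 drops to a single bond. The atoms N2, C8, C3, C9 and O6 now make a five-membered ring, and that ring shares C3-C9 with the three-membered ring. The group stands directly on N2 on both sides: on an atom whose bonds change.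

Lower means more negative or less positive, and a lower member is named only where the two differ by more than 1.0 kcal/mol; at neither level is a structure relaxed again: reactants and products stand as optimised at B3LYP-D3(BJ)/def2-SVP; the four reaction energies are electronic energies, computed for the gas phase; for both members the reaction energy is taken between the separate, relaxed molecules of the two sides, right-hand side less left-hand side.

At M06-2X/def2-TZVP, -56.9 kcal/mol is computed as the reaction energy of the ethyl member, -61.5 kcal/mol as that of the phenyl member; the phenyl member's reaction energy is the lower of the two, by 4.6 kcal/mol.

For the reaction energy at ωB97M-V/def2-TZVP the calculation returns -58.9 kcal/mol for the ethyl member and -63.1 kcal/mol for the phenyl member; the phenyl member's reaction energy is the lower of the two, by 4.2 kcal/mol.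

The difference, the phenyl member's reaction energy less the ethyl member's, is what a formal exchange would cost or give: the phenyl member's reaction forwards together with the ethyl member's backwards.

The step from M06-2X/def2-TZVP to ωB97M-V/def2-TZVP changes the reaction energy of the ethyl member by -2.0 kcal/mol and that of the phenyl member by -1.6 kcal/mol: the difference goes from -4.6 kcal/mol to -4.2 kcal/mol, a change of 0.4 kcal/mol.

In this class, where 534 pairs of 643 reactions are counted, this change of level shifts a reaction energy by 1.7 kcal/mol and the difference within a pair by 0.3 kcal/mol, median sizes; in eight pairs out of ten the difference changes by at most 0.6 kcal/mol; for the 381 pairs that can be ranked at M06-2X/def2-TZVP, the ranking at ωB97M-V/def2-TZVP is the same in 357, reversed in none and too close to call in 24; the pairs counted for the class include this pair.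

Looking ahead to the next pair of this class, the difference at ωB97M-V/def2-TZVP can be put equal to the one at M06-2X/def2-TZVP, a rule that is off by 0.6 kcal/mol or less eight times out of ten; in 357 of the 381 ranked pairs the lower member stays the same; for a single reaction energy the median shift is 1.7 kcal/mol: at least twice a difference's 0.3 kcal/mol; agreement between the two settings is counted; the accuracy of either level is a separate matter.

In this pair the difference changes by 0.4 kcal/mol, within the rule's 0.6 kcal/mol; and the phenyl member keeps the lower reaction energy from M06-2X/def2-TZVP to ωB97M-V/def2-TZVP.

How often such an estimate holds was counted on some computed cases of the class; for further cases it may hold less often.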